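`C[CH:3]=[C:2]=O.Fc1ccc([CH:7]=[O:5])cc1>>C[C@@H:3]1[C:2](=O)[O:5][C@H:7]1c1ccc(F)cc1`

`C[CH:3]=[C:2]=O.CN(C)c1ccc([CH:7]=[O:5])cc1>>CN(C)c1ccc([C@@H:7]2[C@@H:3](C)[C:2](=O)[O:5]2)cc1`

Each of the two reactions drawn here, read from left to right, is a [2+2] cycloaddition of a ketene with a carbonyl compound to a beta-lactone.

The same ketene enters the 4-fluorophenyl member and the 4-(dimethylamino)phenyl member: C3 carries a methyl group and one hydrogen and is double-bonded to C2, which is in turn double-bonded to its oxygen. The partner in each reaction is an aromatic aldehyde, whose carbon C7 carries one hydrogen, is double-bonded to O5 and is attached to a benzene ring. The reacting atoms have the same labels in both reactions, and the same changes take place on them. Two bonds form, C3-C7 and C2-O5. C3-C2 drops to a single bond, and C7-O5 drops to a single bond; no bond is drawn as breaking outright.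

The aryl group stands directly on C7, an atom that gains a bond, and it is the one group that is changed between the two reactions. In the 4-fluorophenyl member it is a benzene ring with fluorine at the ring position opposite the attachment to C7. In the 4-(dimethylamino)phenyl member that same ring position holds a dimethylamino group. This ring position is itself no reacting atom.

Each product is a beta-lactone, a four-membered ring of three carbons and one oxygen. Around that ring, C3 is joined to C2, C2 to O5, O5 to C7 and C7 back to C3. C2 bears the carbonyl oxygen, and both C3 and C7 are drawn as stereocentres.

No structure is optimised anew in the solvent model: the geometries are the gas-phase ones; no lower barrier is named where the two lie within 1.0 kcal/mol; a barrier means, for both members, the height above the separated molecules; the numbers compared are electronic energies at B3LYP-D3(BJ)/def2-SVP.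

The barriers in the gas phase are 15.4 kcal/mol for the 4-fluorophenyl member and 13.2 kcal/mol for the 4-(dimethylamino)phenyl member: the two lie 2.2 kcal/mol apart, and the 4-(dimethylamino)phenyl member has the lower barrier.

The 4-fluorophenyl member comes to a barrier of 14.6 kcal/mol in a conductor-like polarizable continuum model of toluene, the 4-(dimethylamino)phenyl member to one of 11.7 kcal/mol: the 4-(dimethylamino)phenyl member has the lower one, by 2.9 kcal/mol.

The change from the gas phase to the conductor-like model of toluene moves the 4-fluorophenyl member's barrier by -0.8 kcal/mol and the 4-(dimethylamino)phenyl member's by -1.5 kcal/mol; the 4-(dimethylamino)phenyl member's barrier less the 4-fluorophenyl member's makes a gap of -2.2 kcal/mol before the change and of -2.9 kcal/mol after, a move of 0.7 kcal/mol.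

Taking the counted pairs of the class together, 458 pairs of 356 reactions, by size, the median move is 0.5 kcal/mol for a barrier and 0.3 kcal/mol for a gap, and eight gaps of ten move by 0.7 kcal/mol or less; the order that is called in the gas phase, in 335 pairs, stands in the conductor-like model of toluene in 318, is turned round in none and is too close to call in 17; this pair is one of those counted.

Where a further pair of the class comes in, the gap in the gas phase stands for the gap in the conductor-like model of toluene, give or take 0.7 kcal/mol in eight cases of ten; against a gap's 0.3 kcal/mol, a barrier's own median move is 0.5 kcal/mol: more, but not twice as much; how true the continuum model is lies outside these numbers.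

Worked on this pair: a move of 0.7 kcal/mol, within the 0.7 kcal/mol that eight of ten keep; the 4-(dimethylamino)phenyl member has the lower barrier in the gas phase and in the conductor-like model of toluene alike: the order holds.

How often such an estimate holds was counted on some computed cases of the class; for further cases it may hold less often.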